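As drawn in `COC(=O)C[N+:2](=[CH2:3])[O-:8].C/[CH:7]=[CH:4]/C=O>>COC(=O)C[N:2]1[CH2:3][C@H:4](C=O)[C@@H:7](C)[O:8]1`, the reacting atoms carry three groups: N2 bears a methylene group that leads on to a methyl ester, C4 bears a formyl group, and C7 bears a methyl group. As drawn, from left to right, this step is a 1,3-dipolar cycloaddition of a nitrone to an alkene. The nitrone `[CH2:3]=[N+:2]([O-:8])CC(=O)OC` is the three-atom partner, with O8, N2 and C3 in a row, a formal positive charge on N2, a formal negative charge on O8 and a double bond from N2 to C3, a methylene end with two hydrogens. The alkene `C/[CH:7]=[CH:4]/C=O` is the two-atom partner, with its double bond between C4 and C7 and its formyl and methyl groups drawn trans across that bond. The product `COC(=O)C[N:2]1[CH2:3][C@H:4](C=O)[C@@H:7](C)[O:8]1` is a neutral ring of five atoms, running N2, C3, C4, C7, O8 and back to N2. Two bonds are new on this side: C3-C4 forms between the methylene end of the nitrone and the formyl-bearing alkene carbon, and O8-C7 forms between the nitrone oxygen and the methyl-bearing alkene carbon. C3-N2 drops to a single bond, C4-C7 drops to a single bond, and the formal charges on N2 and O8 are gone. No pair of atoms loses its bond outright. C4 and C7 are drawn as stereocentres in the product, each with one hydrogen. Only the level of the energy changes: the geometries are those of B3LYP-D3(BJ)/def2-SVP; the comparison is of electronic energies in the gas phase; reaction energies are differences between the separate, relaxed molecules of the two sides. From M06-2X/def2-TZVP to ωB97M-V/def2-TZVP this step's reaction energy goes from -32.5 kcal/mol to -33.7 kcal/mol, a shift of -1.2 kcal/mol. Among the 482 steps counted for this class, the median shift is -1.6 kcal/mol and eight of ten fall between -2.5 kcal/mol and -0.8 kcal/mol; this step is among those counted and lies inside that span. Given a further step of the class, take 1.6 kcal/mol off its reaction energy at M06-2X/def2-TZVP to estimate the one at ωB97M-V/def2-TZVP, usually to within 0.9 kcal/mol (how far the span above reaches from its median); it is the shift's spread that the margin measures: how near either level comes to the true value is another matter. For this step the rule yields -32.5 kcal/mol less 1.6 kcal/mol, that is -34.1 kcal/mol; the value computed at ωB97M-V/def2-TZVP is -33.7 kcal/mol; 0.4 kcal/mol apart, inside the margin.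

How often such an estimate holds was counted on some computed cases of the class; for further cases it may hold less often.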